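Here is the reaction as drawn, and your task is to see which groups sit on or next to the reacting atoms: `F[C@H:3]1[CH:9]=[CH:1][O:2]1>>F/[CH:3]=[CH:9]\[CH:1]=[O:2]`.

As drawn, from left to right, this step is a four-electron ring opening of a 2H-oxete.

What do you see on the left? You see a four-membered ring of O2, C3, C9 and C1, with a double bond between C1 and C9. C3 carries a fluorine and a hydrogen and is a stereocentre as drawn. C1 and C9 carry one hydrogen each. And on the right? You see an open chain, with the fluorine on C3 at one end and an aldehyde group, made up of C1 and O2, at the other. Which bonds change? O2-C3 breaks. O2-C1 rises to a double bond, C9-C3 rises to a double bond, and C1-C9 drops to a single bond. As drawn, the fluorine and C1 stand cis across the new C9-C3 double bond.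

As its zero a barrier has the reactant at its lowest located minimum; a solvent model enters by single points alone, on the geometries optimised in the gas phase; the barriers told here are electronic energies, all at B3LYP-D3(BJ)/def2-SVP.

For this step the calculation gives a barrier of 29.7 kcal/mol in the gas phase and of 28.4 kcal/mol in a conductor-like polarizable continuum model of acetonitrile, a shift of -1.3 kcal/mol with the change of medium.

Taking the 318 counted steps of the class together, a median shift of -1.7 kcal/mol is found, and a span of -2.4 kcal/mol to -0.8 kcal/mol for eight of ten; this step is one of the counted; it lies within that span.

Should a further step of the class come up, its barrier in the gas phase less 1.7 kcal/mol stands for the one in the conductor-like model of acetonitrile, in most cases within 0.9 kcal/mol, the farthest that the span runs from its median; the margin tells how well the one medium's barrier can stand in for the other's, nothing on the continuum model's accuracy; with 0.9 kcal/mol of margin on 1.7 kcal/mol, eight cases of ten share the sign of the shift, while its size runs from -2.4 kcal/mol to -0.8 kcal/mol.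

With this step's own numbers the rule reads 29.7 kcal/mol less 1.7 kcal/mol, or 28.0 kcal/mol, beside 28.4 kcal/mol computed in the conductor-like model of acetonitrile, so that 0.4 kcal/mol lies between the two, inside the margin; had nothing been taken off, 1.3 kcal/mol would lie between the two.

How often such an estimate holds was counted on some computed cases of the class; for further cases it may hold less often.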